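Two bonds to make in `C[N:1]=[N+:5]=[N-:8].FC(F)(F)OC[C:4]#[CH:6]>>C[n:1]1[n:5][n:8][c:4](COC(F)(F)F)[cH:6]1`: N1-C6 and N8-C4. Nothing has to break outright: the atoms of N1-N5, N5-N8 and C6-C4 stay joined in the drawn product. N1 carries the methyl group, C4 carries the methylene arm with the trifluoromethoxy group, and C6 carries a hydrogen. The product has a five-membered ring made of N1, N5, N8, C4 and C6.

As drawn, from left to right, this step is a 1,3-dipolar cycloaddition of an azide to an alkyne.

At the saddle point the reacting atoms form a ring of five atoms. That saddle point and the minima on both sides were optimised at B3LYP-D3(BJ)/def2-SVP, in gas phase, and every other level here is a single point on those geometries. Open questions for later me: how high is the barrier at each level, and how far does each value sit from the one at the geometry's own level?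

Convention first: unless something else is named, barriers are counted from the separated molecules and given in electronic energy, in the gas phase, at B3LYP-D3(BJ)/def2-SVP. My reference number is a barrier of 11.5 kcal/mol above the separated molecules, in electronic energy at B3LYP-D3(BJ)/def2-SVP in the gas phase. Changing the basis set for the first single point brings a barrier of 10.9 kcal/mol above the separated molecules, in electronic energy at B3LYP-D3(BJ)/6-31G(d)//B3LYP-D3(BJ)/def2-SVP in the gas phase. Next on my list is a barrier of 11.2 kcal/mol above the separated molecules, in electronic energy at PBE0-D3(BJ)/def2-SVP//B3LYP-D3(BJ)/def2-SVP in the gas phase. After that, the calculation gives a barrier of 19.4 kcal/mol above the separated molecules, in electronic energy at M06-2X/def2-TZVP//B3LYP-D3(BJ)/def2-SVP in the gas phase. The last two single points share a functional and differ in basis set. The first of this pair comes out at a barrier of 16.9 kcal/mol above the separated molecules, in electronic energy at ωB97X-D/6-311+G(d,p)//B3LYP-D3(BJ)/def2-SVP in the gas phase. Its partner comes out at a barrier of 19.2 kcal/mol above the separated molecules, in electronic energy at ωB97X-D/def2-TZVP//B3LYP-D3(BJ)/def2-SVP in the gas phase.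

Now the two ends of the path, reactants against product. Reference again: a -78.1 kcal/mol reaction energy between the separate, relaxed molecules of the two sides, in electronic energy at B3LYP-D3(BJ)/def2-SVP in the gas phase. Same order as before, beginning with a -79.3 kcal/mol reaction energy between the separate, relaxed molecules of the two sides, in electronic energy at B3LYP-D3(BJ)/6-31G(d)//B3LYP-D3(BJ)/def2-SVP in the gas phase. Then comes a -87.4 kcal/mol reaction energy between the separate, relaxed molecules of the two sides, in electronic energy at PBE0-D3(BJ)/def2-SVP//B3LYP-D3(BJ)/def2-SVP in the gas phase. Third on the list is a -74.7 kcal/mol reaction energy between the separate, relaxed molecules of the two sides, in electronic energy at M06-2X/def2-TZVP//B3LYP-D3(BJ)/def2-SVP in the gas phase. The pair closes this round, with a -79.3 kcal/mol reaction energy between the separate, relaxed molecules of the two sides, in electronic energy at ωB97X-D/6-311+G(d,p)//B3LYP-D3(BJ)/def2-SVP in the gas phase. Its second member brings a -76.8 kcal/mol reaction energy between the separate, relaxed molecules of the two sides, in electronic energy at ωB97X-D/def2-TZVP//B3LYP-D3(BJ)/def2-SVP in the gas phase.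

Now the barriers once more, this time as shifts, level by level. To begin, with B3LYP-D3(BJ)/def2-SVP as the reference, B3LYP-D3(BJ)/6-31G(d)//B3LYP-D3(BJ)/def2-SVP moves the barrier, counted from the separated molecules, by no more than 0.6 kcal/mol, in electronic energy in the gas phase: the two values count as about the same. Next, with B3LYP-D3(BJ)/def2-SVP as the reference, PBE0-D3(BJ)/def2-SVP//B3LYP-D3(BJ)/def2-SVP moves the barrier, counted from the separated molecules, by no more than 0.3 kcal/mol, in electronic energy in the gas phase: the two values count as about the same. Third, with B3LYP-D3(BJ)/def2-SVP as the reference, M06-2X/def2-TZVP//B3LYP-D3(BJ)/def2-SVP gives a barrier, counted from the separated molecules, that is 7.9 kcal/mol higher, in electronic energy in the gas phase. Then the pair: with B3LYP-D3(BJ)/def2-SVP as the reference, ωB97X-D/6-311+G(d,p)//B3LYP-D3(BJ)/def2-SVP gives a barrier, counted from the separated molecules, that is 5.4 kcal/mol higher, in electronic energy in the gas phase. And for its partner, with B3LYP-D3(BJ)/def2-SVP as the reference, ωB97X-D/def2-TZVP//B3LYP-D3(BJ)/def2-SVP gives a barrier, counted from the separated molecules, that is 7.7 kcal/mol higher, in electronic energy in the gas phase.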